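Bonds first, by their atom labels, and these stand on the drawing: `O=[C:1]=[CH:6]/[CH:5]=[C:3](/c1ccccn1)[CH:2]=[CH2:7]>>O=[C:1]1[CH2:7][CH:2]=[C:3](c2ccccn2)[CH:5]=[CH:6]1`. The step drawn here, read from left to right, is a six-electron ring closure of a dienylketene to a cyclohexa-2,4-dienone. One bond has to be made: C1-C7 forms, joining the two ends of the chain. No pair of atoms comes apart. C1-C6 drops to a single bond, C5-C3 drops to a single bond, and C2-C7 drops to a single bond. C6-C5 rises to a double bond, and C3-C2 rises to a double bond. The left-hand molecule is an open chain, with a ketene at one end, a vinyl group at the other and a pyridine ring as a branch. C1 is the ketene carbon, double-bonded to oxygen and to C6, and it bears no hydrogen. C7 is the methylene end of the vinyl group, with two hydrogens. C3 bears the pyridine ring, bound through the ring carbon next to nitrogen. In the chain, C6, C5 and C2 carry one hydrogen each. The right-hand molecule is a six-membered carbon ring with a ketone and a pyridine substituent. There, C1 is the carbonyl carbon, and C7 is a methylene between C1 and C2. Reaction energies are differences between the minima at the two ends of the path; the comparison is of electronic energies in the gas phase; the geometries come from B3LYP-D3(BJ)/def2-SVP and stay the same at both levels. This step's reaction energy reads -27.8 kcal/mol at B3LYP-D3(BJ)/def2-SVP and -25.5 kcal/mol at B3LYP-D3(BJ)/def2-TZVP: the reaction energy shifts by +2.3 kcal/mol. For this class (67 counted steps), the same change of level shifts the reaction energy by +2.7 kcal/mol in the median, by +2.2 kcal/mol to +3.1 kcal/mol in eight of ten; among those counted, this step lies inside that span. With a further step of this class in hand, add 2.7 kcal/mol to the value at B3LYP-D3(BJ)/def2-SVP, and the result estimates that step's reaction energy at B3LYP-D3(BJ)/def2-TZVP, allowing 0.5 kcal/mol (how far that span reaches from its median); it is the shift's spread that the margin measures: how near either level comes to the true value is another matter. Worked on this step, -27.8 kcal/mol plus 2.7 kcal/mol makes -25.1 kcal/mol, where B3LYP-D3(BJ)/def2-TZVP gives -25.5 kcal/mol; the two values lie 0.4 kcal/mol apart, inside the margin.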